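`COC(=O)[N-:2]/[N+:4](C)=[N:7]/C.FC(F)(F)[C:6]#[CH:9]>>COC(=O)[N:2]1[N:4](C)[N:7](C)[CH:9]=[C:6]1C(F)(F)F`

`C/[N:7]=[N+:4](\C)[N-:2]C(=O)C(F)(F)F.FC(F)(F)[C:6]#[CH:9]>>C[N:7]1[N:4](C)[N:2](C(=O)C(F)(F)F)[C:6](C(F)(F)F)=[CH:9]1`

One class holds both reactions shown: taken from left to right as drawn, either one is a 1,3-dipolar cycloaddition of an azimine to an alkyne.

The methoxycarbonyl member and the trifluoroacetyl member have the same alkyne on the left-hand side, with a trifluoromethyl group on C6 and a hydrogen on C9, and their azimines share a chain of three nitrogen atoms, N7, N4 and N2, with a methyl group on N7 and another on N4. Each left-hand side is two separate molecules, the azimine and the alkyne; each right-hand side is one molecule. In the azimine, N4 is drawn with a positive charge, N2 with a negative charge, and N7-N4 as a double bond. The right-hand side has two bonds that the left-hand side has not: N7-C9 and N2-C6. They close a ring of five atoms, N2, N4, N7, C9 and C6, and the product is drawn with no formal charges. Gone from the right-hand side are the triple bond C9-C6, which stands there as a double bond, and the double bond N7-N4, which stands there as a single bond. The one group that is changed sits on N2: a methoxycarbonyl group in the methoxycarbonyl member, a trifluoroacetyl group in the trifluoroacetyl member. Its carbonyl carbon is bonded directly to N2 on each side. N2 is an atom whose bonds change: on the left-hand side the group stands on the charged end of the chain, on the right-hand side on the ring nitrogen next to C6.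

What is compared throughout is the reaction energy at B3LYP-D3(BJ)/def2-SVP in the gas phase; lower means more negative or less positive, and a lower member is named only where the two differ by more than 1.0 kcal/mol; structures are not part of the comparison: reactants and products are those of B3LYP-D3(BJ)/def2-SVP, and so are the harmonic frequencies; either member's reaction energy is a difference between the separate, relaxed molecules of the two sides: right-hand side less left-hand side; the conditions behind a free energy are an ideal gas at 1 atm for each molecule, and 298.15 K; two molecules end as one in both reactions: translation and rotation are given up for vibration, a loss of entropy that the free energy counts and the electronic energy does not.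

In electronic energy the reaction energy of the methoxycarbonyl member is -68.8 kcal/mol and that of the trifluoroacetyl member -67.4 kcal/mol: a difference of 1.4 kcal/mol, and the methoxycarbonyl member lies lower.

For the reaction energy in free energy the calculation returns -52.2 kcal/mol for the methoxycarbonyl member and -49.3 kcal/mol for the trifluoroacetyl member; the difference comes to 2.9 kcal/mol, and the lower value belongs to the methoxycarbonyl member.

On paper, the trifluoroacetyl member's reaction forwards and the methoxycarbonyl member's backwards add up to an exchange, whose energy is the trifluoroacetyl member's reaction energy less the methoxycarbonyl member's.

The methoxycarbonyl member's reaction energy shifts by +16.6 kcal/mol between electronic energy and free energy; the trifluoroacetyl member's shifts by +18.1 kcal/mol; the difference was +1.4 kcal/mol and becomes +2.9 kcal/mol: a change of 1.5 kcal/mol.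

The count for this class covers 570 pairs built from 377 reactions: 0.7 kcal/mol is the median size of a difference's change, 17.1 kcal/mol that of a reaction energy's shift; in eight pairs out of ten the change is 1.3 kcal/mol or less; for the 447 pairs that can be ranked in electronic energy, the ranking in free energy is the same in 418, reversed in 1 and too close to call in 28; that count includes this pair.

For one more pair from the class, take the difference as it stands in electronic energy and use that value in free energy: eight pairs out of ten stay within 1.3 kcal/mol; of the 447 ranked pairs the ranking survives in 418; single reaction energies are shifted at least twice as much, 17.1 kcal/mol against 0.7 kcal/mol in the median; whether the harmonic treatment is right in itself, these counts do not say.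

In this pair the difference changes by 1.5 kcal/mol, outside the rule's 1.3 kcal/mol; the methoxycarbonyl member stays the lower member, in electronic energy and in free energy.

How often such an estimate holds was counted on some computed cases of the class; for further cases it may hold less often.

On the same geometries the more reliable ωB97M-V/def2-TZVP gives electronic reaction energies of -66.4 kcal/mol for the methoxycarbonyl member and -63.7 kcal/mol for the trifluoroacetyl member.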